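`C[C:4]([CH:8]=[CH2:5])=[CH2:6].c1csc([CH:7]=[O:2])c1>>C[C:4]1=[CH:8][CH2:5][C@H:7](c2cccs2)[O:2][CH2:6]1`

`F[C:4]([CH:8]=[CH2:5])=[CH2:6].c1csc([CH:7]=[O:2])c1>>F[C:4]1=[CH:8][CH2:5][C@H:7](c2cccs2)[O:2][CH2:6]1`

Each of the two reactions drawn here, read from left to right, is a hetero-Diels-Alder reaction of a diene with a heterodienophile.

Same in both: the aldehyde is thiophene with a formyl group on the ring carbon next to sulfur, its carbonyl carbon labelled C7 and its oxygen O2. The diene is a butadiene chain running C6, C4, C8, C5, with double bonds C4-C6 and C5-C8 and methylene ends at C6 and C5. In both the methyl member and the fluoro member, two bonds form: C5-C7 and C6-O2. No bond breaks outright. C7-O2 drops to a single bond, C4-C6 and C5-C8 each drop to a single bond, and C8-C4 rises to a double bond. The one change sits on C4: the methyl member carries a methyl group there, and the fluoro member carries a fluorine atom. The methyl member's diene is isoprene. C4 gains no new bond itself; it stands directly next to C6, one end of the diene, and two bonds from C5, the other end. Each product is a six-membered ring of O2, C6, C4, C8, C5 and C7, a dihydropyran with its ring double bond at C4-C8, the thiophene ring on C7, and the methyl group or the fluorine on C4.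

For either member a barrier is the height above the separated molecules; a gap is called only where it is larger than 1.0 kcal/mol; the kind of energy and the medium stay the same throughout: electronic energy, in the gas phase; the geometries come from B3LYP-D3(BJ)/def2-SVP for both levels. The members are compared by their exo transition states, and the endo ones are left out.

At M06-2X/def2-TZVP the calculation gives 29.6 kcal/mol for the methyl member and 31.5 kcal/mol for the fluoro member; the gap is 1.9 kcal/mol, and the lower barrier is the methyl member's.

At ωB97M-V/def2-TZVP, the methyl member has a barrier of 30.1 kcal/mol and the fluoro member one of 32.2 kcal/mol; the methyl member's is the lower by 2.1 kcal/mol.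

The barriers move by +0.5 kcal/mol for the methyl member and by +0.7 kcal/mol for the fluoro member between M06-2X/def2-TZVP and ωB97M-V/def2-TZVP; taken as the fluoro member's barrier less the methyl member's, the gap is +1.9 kcal/mol at M06-2X/def2-TZVP and +2.1 kcal/mol at ωB97M-V/def2-TZVP, a move of 0.2 kcal/mol.

Across 527 counted pairs of 530 reactions in this class, the sizes of the moves have these medians: 0.5 kcal/mol for a barrier, 0.2 kcal/mol for a gap; for eight of ten gaps the move is 0.4 kcal/mol or less; the order that is called at M06-2X/def2-TZVP, in 379 pairs, stands at ωB97M-V/def2-TZVP in 361, is turned round in none and is too close to call in 18; the count takes in this pair too.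

If a further pair of this class is in question, the gap at ωB97M-V/def2-TZVP is usually found within 0.4 kcal/mol of the gap at M06-2X/def2-TZVP; against a gap's 0.2 kcal/mol, a barrier's own median move is 0.5 kcal/mol: twice as much or more; these numbers leave aside how near either level comes to the truth.

Here the gap moves by 0.2 kcal/mol, which is within the allowance of 0.4 kcal/mol; the order of the two holds, with the methyl member the lower at M06-2X/def2-TZVP as at ωB97M-V/def2-TZVP.

How often such an estimate holds was counted on some computed cases of the class; for further cases it may hold less often.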